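`CC[N:5]=[N+:1]=[N-:7].CC(C)C[C:8]#[CH:3]`

Same in both reactions: the partner `[CH:3]#[C:8]CC(C)C`, whose C8 carries the side chain and whose C3 carries the hydrogen, and the three-nitrogen chain N5, N1, N7. Same bonds drawn as forming too, N5-C8 and N7-C3, and the same product skeleton, a five-membered ring of N5, N1, N7, C3 and C8. The ethyl case as drawn: `CC[N:5]=[N+:1]=[N-:7].CC(C)C[C:8]#[CH:3]>>CC[n:5]1[n:1][n:7][cH:3][c:8]1CC(C)C`.

The one change is the group on N5. Ethyl in `CC[N:5]=[N+:1]=[N-:7]`, methylsulfonyl in `CS(=O)(=O)[N:5]=[N+:1]=[N-:7]`. It sits directly on a reacting atom. N5 is one end of the new bond N5-C8, and N7, at the other end of the chain, is one end of the new bond N7-C3. Open questions: how high is each barrier? What happens at N5-C8, and what happens at N7-C3? Where does charge sit on the four atoms that bond?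

Convention for these notes: energies are given in electronic energy at ωB97M-V/def2-TZVP//B3LYP-D3(BJ)/def2-SVP in the gas phase and a barrier is counted from the separated molecules, unless something else is named. In the calculation, from the methylsulfonyl member to the ethyl member the barrier in electronic energy above the separated molecules at ωB97M-V/def2-TZVP//B3LYP-D3(BJ)/def2-SVP in the gas phase goes up by 2.8 kcal/mol, from 17.1 kcal/mol to 19.9 kcal/mol.

Now the two saddle points. A note on terms: by bond order is meant the Wiberg bond order in the IAO basis, by charge the IAO charge, at B3LYP-D3(BJ)/def2-SVP. On position along the path, the transition state is early in both members.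

Start with the bond at the nitrogen that carries the group: N5-C8 at the transition state of the methylsulfonyl member, 2.31 Å, is longer than that bond at the transition state of the ethyl member, 2.22 Å. Then the bond at the end of the chain: N7-C3 at the transition state of the ethyl member, 2.15 Å, is longer than that bond at the transition state of the methylsulfonyl member, 2.09 Å. Within each member, N5-C8 at the transition state of the methylsulfonyl member, 2.31 Å, is longer than N7-C3, 2.09 Å, and N5-C8 at the transition state of the ethyl member, 2.22 Å, is longer than N7-C3, 2.15 Å. Counted as progress, N7-C3 and N5-C8 are about equally far along at the transition state of the ethyl member.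

Charges next, beginning at the nitrogen with the group: the charge on N5 at the transition state of the methylsulfonyl member, -0.49 e, is more negative than that at the transition state of the ethyl member, -0.22 e. Its carbon partner comes next: the charge on C8 at the transition state of the ethyl member, -0.01 e, is more negative than that at the transition state of the methylsulfonyl member, 0.05 e. At the terminal carbon, the charge on C3 at the transition state of the methylsulfonyl member, -0.23 e, and that at the transition state of the ethyl member, -0.24 e, are about the same.

Where does the step end? Here the reaction energy in electronic energy between the separate, relaxed molecules of the two sides at ωB97M-V/def2-TZVP//B3LYP-D3(BJ)/def2-SVP in the gas phase for the ethyl member, -75.1 kcal/mol, is lower than that for the methylsulfonyl member, -66.8 kcal/mol. For comparison at the geometry's own level, the barrier in electronic energy above the separated molecules at B3LYP-D3(BJ)/def2-SVP in the gas phase for the ethyl member, 14.2 kcal/mol, is higher than that for the methylsulfonyl member, 10.0 kcal/mol.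

One atom remains, the terminal nitrogen of the chain: the charge on N7 at the transition state of the methylsulfonyl member, -0.10 e, is more positive than that at the transition state of the ethyl member, -0.16 e. Does the charge on N7 at the transition state go along with the barrier in this pair?

In this pair the lower barrier in electronic energy above the separated molecules at ωB97M-V/def2-TZVP//B3LYP-D3(BJ)/def2-SVP in the gas phase goes with the less negative charge on N7 at the transition state.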